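In `O=C(C(F)(F)F)[C:4](=[CH2:5])[CH2:1][N:9]=[N+:2]=[N-:8]`, C4 carries three groups: a ketone carbonyl whose carbon bears a trifluoromethyl group, the methylene C5 joined by a double bond, and the methylene C1 joined by a single bond. C1 holds the azide group through N9. N2 stands in the middle of that group with a formal positive charge, and N8 stands at its end with a formal negative charge. The atoms N8, N2, N9, C1, C4 and C5 thus make up a chain of six, with N8 at one end and C5 at the other. The reaction as drawn is `O=C(C(F)(F)F)[C:4](=[CH2:5])[CH2:1][N:9]=[N+:2]=[N-:8]>>O=C(C(F)(F)F)[C:4]([CH2:5][N:8]=[N+:2]=[N-:9])=[CH2:1]`. In this step N8-C5 forms and N9-C1 breaks, while C1-C4 rises to a double bond and C4-C5 drops to a single bond. As drawn, from left to right, this step is a [3,3]-sigmatropic shift of an allylic azide (Winstein rearrangement). The molecules on the two sides of this step are the same, though atoms have changed places: the step is degenerate.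

How high does the saddle point stand above the reactant? How far does that figure move when the geometries stay fixed and the level of theory changes? And how far does it move when a continuum medium replaces the empty surroundings? The setting, unless another is named: electronic energy, ωB97M-V/def2-TZVP//B3LYP-D3(BJ)/def2-SVP, the gas phase, with a barrier measured from the reactant at its lowest located minimum. For this saddle point, the calculation yields a barrier that comes to 27.4 kcal/mol in electronic energy above the reactant at its lowest located minimum at ωB97M-V/def2-TZVP//B3LYP-D3(BJ)/def2-SVP in the gas phase.

The same three geometries can now be passed through other levels. Side by side, the barrier in electronic energy above the reactant at its lowest located minimum in the gas phase, always with the saddle point and the minima on both sides as optimised at B3LYP-D3(BJ)/def2-SVP, comes to 26.3 kcal/mol at B3LYP-D3(BJ)/def2-SVP, 23.3 kcal/mol at B3LYP-D3(BJ)/6-31G(d), 28.2 kcal/mol at M06-2X/6-311+G(d,p), 26.0 kcal/mol at PBE0-D3(BJ)/def2-TZVP and 27.4 kcal/mol at ωB97M-V/def2-TZVP. Each value can then be set against the level of the geometries themselves. On that comparison, in electronic energy in the gas phase, the change from B3LYP-D3(BJ)/def2-SVP to B3LYP-D3(BJ)/6-31G(d)//B3LYP-D3(BJ)/def2-SVP lowers the barrier, counted from the reactant at its lowest located minimum, by 3.0 kcal/mol. Next, in electronic energy in the gas phase, the change from B3LYP-D3(BJ)/def2-SVP to M06-2X/6-311+G(d,p)//B3LYP-D3(BJ)/def2-SVP raises the barrier, counted from the reactant at its lowest located minimum, by 1.9 kcal/mol. The third comparison runs as follows: in electronic energy in the gas phase, the change from B3LYP-D3(BJ)/def2-SVP to PBE0-D3(BJ)/def2-TZVP//B3LYP-D3(BJ)/def2-SVP moves the barrier, counted from the reactant at its lowest located minimum, by 0.3 kcal/mol: the two values count as about the same.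

The continuum media come last, each taken on its own. Here, going from the gas phase to a conductor-like polarizable continuum model of acetonitrile at B3LYP-D3(BJ)/def2-SVP, in electronic energy, moves the barrier, counted from the reactant at its lowest located minimum, by 0.7 kcal/mol: the two values count as about the same. With the second model of that solvent, going from the gas phase to the SMD (solvation model based on density) continuum model of acetonitrile at B3LYP-D3(BJ)/def2-SVP, in electronic energy, lowers the barrier, counted from the reactant at its lowest located minimum, by 1.2 kcal/mol. For the other solvent, going from the gas phase to a conductor-like polarizable continuum model of toluene at B3LYP-D3(BJ)/def2-SVP, in electronic energy, moves the barrier, counted from the reactant at its lowest located minimum, by 0.4 kcal/mol: the two values count as about the same. Finally, going from the gas phase to the SMD (solvation model based on density) continuum model of toluene at B3LYP-D3(BJ)/def2-SVP, in electronic energy, moves the barrier, counted from the reactant at its lowest located minimum, by 0.6 kcal/mol: the two values count as about the same.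

What remains is where the path ends. The step has a reaction energy of 1.4 kcal/mol in electronic energy between the minima at the two ends of the path at B3LYP-D3(BJ)/def2-SVP in the gas phase. The calculation also yields a reaction energy of 1.5 kcal/mol in electronic energy between the minima at the two ends of the path at ωB97M-V/def2-TZVP//B3LYP-D3(BJ)/def2-SVP in the gas phase.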